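The case is a small ring that opens. The reactant `CO[C@H:4]1[CH:6]=C([O-])[N+:8]1=O` is a ring of four atoms as drawn: the stereocentre C4, the alkene carbon C6, a carbon that bears an exocyclic oxygen with a formal negative charge, and N8, which carries a formal positive charge and a double bond to its own oxygen. C4 holds a methoxy group and a hydrogen, and it is bonded both to C6 and to N8. The product `CO/[CH:4]=[CH:6]\C(=O)[N:8]=O` is an open chain. The methoxy group now sits on one end of a carbon-carbon double bond, a carbonyl carbon on the other end, and the nitrogen appears as a nitroso group attached to that carbonyl carbon, with no formal charges left in the drawing.

Comparison of the two drawings fixes what must happen. C4-N8 breaks, and this is the only bond lost. C4-C6, single in the ring, rises to a double bond in the chain, while the ring's double bond from C6 to the future carbonyl carbon drops to a single bond and that carbon's bond to oxygen rises to a double bond. The reacting atoms at the transition state form a ring of four atoms.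

The drawings leave several matters open. How long is C4-N8 at the top of the path, and how much bond order does it keep there? Where along the stretch of bond change does the transition state lie? How high is the barrier? Does the opening pass through one stage or through several?

Two conventions are needed for the answers. On the energies, the level is B3LYP-D3(BJ)/def2-SVP in the gas phase and the energies are given in electronic energy, unless something else is named; a barrier is counted from the minimum at the reactant end of the path. On the electronic descriptors, the bond orders are of Wiberg's kind, in the IAO basis and the charges are IAO charges.

The thing to look at along the path is the distance between the methoxy-bearing carbon and the ring nitrogen, together with the energy at each position. At the summit of the computed profile, 43% into the stretch of the path in which the bonds change, the electronic energy at B3LYP-D3(BJ)/def2-SVP in the gas phase stands at 8.6 kcal/mol above the minimum at the reactant end of the path; C4-N8 is 2.03 Å long (bond order 0.40). As for the location of the saddle point, the transition state comes at 43% of the stretch of the path in which the bonds change, and judged by how far the bond changes have come, the transition state is central. The breaking bond can be placed on the same scale: C4-N8 is half changed at 41% of the stretch of the path in which the bonds change.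

The height of the summit is then the quantity of interest. The calculation gives an 8.6 kcal/mol barrier in electronic energy above the minimum at the reactant end of the path at B3LYP-D3(BJ)/def2-SVP in the gas phase. A single-point evaluation on the same geometries yields an 11.1 kcal/mol barrier in electronic energy above the minimum at the reactant end of the path at ωB97M-V/def2-TZVP//B3LYP-D3(BJ)/def2-SVP in the gas phase. Nothing on rates is claimed.

On the question of stages, the path has a single stage.

Beyond the summit, the same distance and the remaining bond order between the two separating atoms are again what to inspect, now on the product side of the path. There, 73% into the stretch of the path in which the bonds change, the electronic energy at B3LYP-D3(BJ)/def2-SVP in the gas phase stands at 3.6 kcal/mol above the minimum at the reactant end of the path; C4-N8 is 2.36 Å long (bond order 0.14).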